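Start with the groups on the reacting atoms, a hydroxymethyl group and a primary amide, both attached to the same alkene carbon, as drawn here: `C=C([C:8](N)=[O:9])[CH2:5][OH:6]>>C=C([CH:8](N)[OH:9])[CH:5]=[O:6]`. The bonds that change in this step: a carbon-hydrogen bond forms, a hydrogen-oxygen bond forms, a carbon-hydrogen bond breaks, a hydrogen-oxygen bond breaks, a carbon-oxygen single bond becomes a double bond and a carbon-oxygen double bond becomes a single bond; the members of its class, steps that start from one molecule, drawn from two public data sets and recomputed here, share this pattern. Membership goes by the changing bonds and by which of them share an atom, not by what else the molecule bears; the largest member has 10 non-hydrogen atoms. What is the reactant? You have a terminal alkene whose inner carbon carries two substituents, and the reacting atoms lie in both of them. C5 is the methylene carbon of the hydroxymethyl group: it bears H5, a second hydrogen and O6, and O6 bears H6. C8 is the amide carbon: it bears an amino group and the carbonyl oxygen O9, and as drawn it has no hydrogen. Where does each hydrogen go? H5 passes from C5 to C8: C5-H5 breaks and C8-H5 forms. H6 passes from O6 to O9: O6-H6 breaks and O9-H6 forms. C5-O6 rises to a double bond, and C8-O9 drops to a single bond. At the saddle point, these reacting atoms form a ring of six atoms. And what is new in the product? C5 is now an aldehyde carbon, and C8 now bears the former H5, a hydroxyl group and the amino group. The two barriers are taken from the minimum at the reactant end of the path; one level serves throughout, B3LYP-D3(BJ)/def2-SVP, for geometries and harmonic frequencies too; free energies are for an ideal gas at 1 atm, 298.15 K; in this class one molecule passes through the saddle point. A Gibbs free energy of activation adds to the electronic barrier the changes in zero-point energy, thermal enthalpy and, times minus the temperature, entropy. This step has an electronic barrier of 68.6 kcal/mol; in free energy it stands at 64.7 kcal/mol: a correction of -3.9 kcal/mol. In the 76 steps counted for this class the median correction is -3.2 kcal/mol, four in five from -4.3 kcal/mol to -2.5 kcal/mol; this step's correction lies inside that range. For a further step of the class: its electronic barrier less 3.2 kcal/mol, margin 1.1 kcal/mol: enough in at least four of five counted steps. What the median correction gives here, 65.4 kcal/mol, misses the computed 64.7 kcal/mol by 0.7 kcal/mol: inside the margin.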